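`C[C:8]1=[CH:4][C@@H:5](F)[O:9]1>>C[C:8](/[CH:4]=[CH:5]\F)=[O:9]`

`CC(C)(C)[C@H:5]1[CH:4]=[C:8](C)[O:9]1>>CC(C)(C)/[CH:5]=[CH:4]\[C:8](C)=[O:9]`

Each of the two reactions drawn here, read from left to right, is a four-electron ring opening of a 2H-oxete.

The single change between the two structures stands on C5: the fluoro member bears a fluorine atom there, the tert-butyl member a tert-butyl group. C5 is itself a reacting atom, the one whose bond to O9 breaks, and the varied group is attached directly to it. Each reactant is a four-membered ring of C8, C4, C5 and O9, with a methyl group on C8 and a double bond between C8 and C4. In both members one bond breaks, O9-C5, and no new bond forms. As drawn, C8-C4 drops to a single bond, C4-C5 rises to a double bond, and O9-C8 rises to a double bond. Each product is an open-chain enone: a methyl ketone with O9 as its carbonyl oxygen on C8, and with the fluorine atom or the tert-butyl group on the alkene carbon C5.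

For either member a barrier is the height above the reactant at its lowest located minimum; no lower barrier is named where the two lie within 1.0 kcal/mol; the level B3LYP-D3(BJ)/def2-SVP and the gas phase apply to every barrier here; the geometries come from B3LYP-D3(BJ)/def2-SVP for both kinds of energy, the harmonic frequencies from the same level; 298.15 K and 1 atm, ideal gas, are the conditions of the free energies. The fluoro member comes to a barrier of 30.7 kcal/mol in electronic energy, the tert-butyl member to one of 28.5 kcal/mol; the gap is 2.2 kcal/mol, and the lower barrier is the tert-butyl member's. The barriers in free energy are 28.1 kcal/mol for the fluoro member and 26.7 kcal/mol for the tert-butyl member; between the two lies a gap of 1.4 kcal/mol, the tert-butyl member being the lower. From electronic energy to free energy the fluoro member's barrier moves by -2.6 kcal/mol and the tert-butyl member's by -1.8 kcal/mol; the gap, the tert-butyl member's barrier less the fluoro member's, goes from -2.2 kcal/mol to -1.4 kcal/mol: a move of 0.8 kcal/mol. Over 368 counted pairs, made of 264 reactions of this class, the sizes of the moves have these medians: 1.9 kcal/mol for a barrier, 0.4 kcal/mol for a gap; for eight of ten gaps the move is 1.0 kcal/mol or less; where the gap is called in electronic energy, in 296 pairs, the order holds in free energy in 282, turns in none and is too close to call in 14; this pair is among those counted. With a further pair of the class in view, the gap in electronic energy carries over to free energy as it is, within 1.0 kcal/mol in eight cases of ten; a barrier by itself moves by 1.9 kcal/mol in the median, at least twice as far as a gap (0.4 kcal/mol); the 1.0 kcal/mol comes from the spread of the gaps' moves and says nothing of the error of the harmonic treatment. Here the gap moves by 0.8 kcal/mol, which is within the allowance of 1.0 kcal/mol; the tert-butyl member has the lower barrier in electronic energy and in free energy alike: the order holds.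

How often such an estimate holds was counted on some computed cases of the class; for further cases it may hold less often.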